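The drawing: `N#CC[N:8]=[N+:3]=[N-:4].CC(=O)[C:2]#[CH:5]>>CC(=O)[c:2]1[n:4][n:3][n:8](CC#N)[cH:5]1`. On the azide, N8 carries a methylene group, and that methylene carries a cyano group. On the alkyne, C2 carries an acetyl group, its carbonyl carbon bonded straight to C2, and C5 at the other end carries one hydrogen. As drawn, from left to right, this step is a 1,3-dipolar cycloaddition of an azide to an alkyne. The azide is a chain of three nitrogens: N8 is bonded to carbon, N3 in the middle has the formal plus charge, and N4 at the end has the formal minus charge. N8-N3 and N3-N4 are drawn as double bonds in the azide, and C5-C2 as a triple bond in the alkyne. Two bonds form, each between an end of the azide chain and an alkyne carbon: N8-C5 joins the substituted nitrogen to the hydrogen-bearing carbon, and N4-C2 joins the terminal nitrogen to the acetyl-bearing carbon. New in the product is the ring of N8, N3, N4, C2 and C5, uncharged as drawn, with the cyanomethyl group on N8, the acetyl group on C2 and the hydrogen on C5. B3LYP-D3(BJ)/def2-SVP, gas phase, for energies, geometries and harmonic frequencies alike; in this class two molecules meet at the saddle point, and both barriers count from the separated molecules. The zero-point energy is the vibrational energy left at absolute zero; the saddle point's share less the starting point's is added to the electronic barrier. +0.7 kcal/mol: that is the correction of this step, whose barrier is 10.8 kcal/mol in electronic energy and 11.5 kcal/mol with zero-point energy. Four in five of 177 counted steps of the class show a correction from +0.5 kcal/mol to +0.9 kcal/mol, median +0.7 kcal/mol; this step's correction lies inside that range. The rule to carry over: electronic barrier plus 0.7 kcal/mol gives the barrier with zero-point energy, within 0.2 kcal/mol for at least four in five counted steps. Applied here the rule yields 11.5 kcal/mol, the calculation 11.5 kcal/mol; that leaves 0.0 kcal/mol, which is inside the margin.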